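`[CH2:4]=[O+:3][O-:2].COC(=O)[C:7](NC(C)=O)=[CH2:5]`

The labels C4, C7, O2 and C5 mark the atoms where new bonds have to be made in `[CH2:4]=[O+:3][O-:2].COC(=O)[C:7](NC(C)=O)=[CH2:5]>>COC(=O)[C@:7]1(NC(C)=O)[CH2:4][O:3][O:2][CH2:5]1`. The step drawn here, read from left to right, is a 1,3-dipolar cycloaddition of a carbonyl oxide to an alkene. On the left stands the carbonyl oxide: a methylene carbon, C4, is double-bonded to O3, which carries a formal positive charge. O3 is also bonded to O2, which carries a formal negative charge. Its partner is an alkene with a methylene end, C5, double-bonded to C7. C7 bears two groups: a methyl ester, attached through its carbonyl carbon, and an acetamido group, attached through nitrogen. The product on the right is a five-membered ring of three carbons and two oxygens, with no double bond in the ring and no formal charges. The new bond C4-C7 joins the carbon end of the dipole to the alkene carbon that bears the two groups. The new bond O2-C5 joins the terminal oxygen to the methylene end of the alkene. The ring atoms run C7, C4, O3, O2, C5 and back to C7. C4-O3 drops to a single bond, and C7-C5 drops to a single bond. C7 is drawn with a stereo mark in the product, but it is not a stereocentre, since only the labels tell its two ring arms apart. The two levels differ in how the energy is computed, not in the structures: the geometries are those of B3LYP-D3(BJ)/def2-SVP; electronic energies in the gas phase are used throughout; reaction energies are differences between the separate, relaxed molecules of the two sides. From B3LYP-D3(BJ)/def2-SVP to ωB97M-V/def2-TZVP this step's reaction energy goes from -57.5 kcal/mol to -63.5 kcal/mol, a shift of -6.0 kcal/mol. For this class (241 counted steps), the same change of level shifts the reaction energy by -4.2 kcal/mol in the median, by -5.1 kcal/mol to -3.0 kcal/mol in eight of ten; this step is among those counted and lies under that span. On a further step of the class, the reaction energy at ωB97M-V/def2-TZVP is estimated as the one at B3LYP-D3(BJ)/def2-SVP less 4.2 kcal/mol, give or take 1.2 kcal/mol, as far as that span reaches from the median; that margin is on the change of level alone. This step by the rule: -57.5 kcal/mol less 4.2 kcal/mol comes to -61.7 kcal/mol; at ωB97M-V/def2-TZVP the calculation gives -63.5 kcal/mol, a gap of 1.8 kcal/mol, outside the margin.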